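Both paths set out from one molecule, the six-membered cyclic ester `C[C@@H]1C=C(Br)CC(=O)O1`, and both end in carbon dioxide, `O=C=O`, and a diene that carries bromine. With its reacting atoms labelled, the same structure is `C[C@@H:7]1[CH:2]=[C:8](Br)[CH2:6][C:3](=O)[O:9]1`. The ring runs from C7, which carries the methyl group, through C2 to C8, which carries the bromine, then on to the methylene carbon C6 and the carbonyl carbon C3, and it closes through the ring oxygen O9 back to C7. Two bonds break on either path, C6-C3 and C7-O9. The unit that leaves is C3 with both of its oxygens, O9 among them, and O9-C3 rises to a double bond. The chain C6, C8, C2, C7 stays behind as the carbon skeleton of the diene: C6-C8 rises to a double bond, C2-C7 rises to a double bond, and C8-C2 drops to a single bond.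

This list of bonds is the same on the two paths. What distinguishes them is the geometry about the new double bond C2-C7, which bears the methyl group at C7 and the bromine-bearing vinyl unit at C2. On the E-alkene path, which gives `[CH2:6]=[C:8](Br)/[CH:2]=[CH:7]/C`, these two groups lie on opposite sides of C2-C7. On the Z-alkene path, which gives `C=C(Br)/C=C\C`, they lie on the same side.

The fork leaves several questions open. Which of the two breaking bonds has come further at each transition state? Where along the path does each transition state stand? How high is each barrier above the shared reactant? Do the charges on C6, C7, O9 and C3 differ between the two transition states?

Following the two bonds requires a measure of their change, and the bond orders are of Wiberg's kind, in the IAO basis and the charges are IAO charges, at B3LYP-D3(BJ)/def2-SVP. For the two breaking bonds on the one path, at the E-alkene transition state, C7-O9 is further along than C6-C3. Turning to the other path, at the Z-alkene transition state, C7-O9 is further along than C6-C3. As for the place of the saddle point along the reaction path, the transition state is central in both paths.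

The heights of the two saddle points come next, and what follows is electronic energy at ωB97M-V/def2-TZVP on geometries from B3LYP-D3(BJ)/def2-SVP in the gas phase wherever nothing else is named, with each barrier counted from the reactant at its lowest located minimum. Setting the paths side by side from their common zero, going from the E-alkene path to the Z-alkene path raises the barrier in electronic energy above the reactant at its lowest located minimum at ωB97M-V/def2-TZVP//B3LYP-D3(BJ)/def2-SVP in the gas phase by 8.1 kcal/mol, from 41.0 kcal/mol to 49.1 kcal/mol. For the fork in this ring, the E-alkene path is favoured over the Z-alkene path, of the paths computed.

What separates the two transition states? Looking at the breaking bonds and the atoms they join, the two paths are about the same in the share of its change in bond order that C6-C3 has made, the share of its change in bond order that C7-O9 has made, the charge on C6, the charge on C7, the charge on O9 and the charge on C3, all at the transition state.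

The two dienes are geometric isomers of one another, and each is formed beside the same carbon dioxide. For the two ends of the paths, the calculation has this comparison: the reaction energy in electronic energy between the separate, relaxed molecules of the two sides at ωB97M-V/def2-TZVP//B3LYP-D3(BJ)/def2-SVP in the gas phase on the Z-alkene path, 5.1 kcal/mol, is higher than that on the E-alkene path, 2.1 kcal/mol. Another pair of barriers comes from the method that supplied the geometries: the barrier in electronic energy above the reactant at its lowest located minimum at B3LYP-D3(BJ)/def2-SVP in the gas phase on the Z-alkene path, 42.5 kcal/mol, is higher than that on the E-alkene path, 35.2 kcal/mol.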